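What could a forecaster see before any calculation? It could see the structures, the bonds that change, the level and the medium. It could see no computed number, no energy and no length. The step is drawn as `C=C/[CH:1]=[N+:5](/C)[CH2-:6].C/[CH:4]=[CH:2]\C(F)(F)F>>C=C[C@H:1]1[N:5](C)[CH2:6][C@@H:2](C(F)(F)F)[C@H:4]1C`. The step drawn here, read from left to right, is a 1,3-dipolar cycloaddition of an azomethine ylide to an alkene. Partner A is `C=C/[CH:1]=[N+:5](\[CH2-:6])C`, which bears C1, N5 and C6, and partner B is `C/[CH:4]=[CH:2]\C(F)(F)F`, which bears C2 and C4.

What can be read off the drawing? C1 carries a vinyl group, N5 a methyl group, and C6 is a methylene end. On the alkene, C2 carries the trifluoromethyl group and C4 a methyl group. Two bonds form, C1-C4 and C6-C2, and C4-C2 drops to a single bond, as does C1-N5. The ring that closes has five members: C1, N5, C6, C2 and C4.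

From here on, only reasoning can help. The forecaster reasoned that the vinyl group at C1 would spread the charge of that end. It expected C6 to be the more nucleophilic terminus. It expected C2 to be the more electrophilic alkene carbon because of the trifluoromethyl group, but this is probably a mistake, as that group usually makes the far carbon, here C4, the more electrophilic one. The forecaster concluded that C6-C2 should be shorter than C1-C4 at the transition state. The forecaster assumed that partner A would be reactive and judged partner B only moderately activated; it inferred a figure for the barrier from these two judgements. The forecaster thought the reaction strongly exergonic, and it judged that the transition state would be central.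

Each of these claims needs its own test, and the geometry comes first. How long are the two contacts at the saddle point? The calculation places C6-C2 at 2.36 Å at the transition state. The forecast of 2.20 Å for C6-C2 is 0.16 Å shorter than the calculated value. The optimised structure has C1-C4 at 2.57 Å. The forecast of 2.40 Å for C1-C4 is 0.17 Å shorter than the calculated value. As a yardstick, the path ends with C1-C4 at 1.56 Å at the product end of the path and C6-C2 at 1.56 Å.

What do those contacts carry as bonds? The bond orders are of Wiberg's kind, in the IAO basis and the charges are IAO charges, at B3LYP-D3(BJ)/def2-SVP. The new contacts carry a C1-C4 bond order of 0.23 at the transition state and a C6-C2 bond order of 0.28. Among the bonds already present stand a C1-N5 bond order of 1.26, a C4-C2 bond order of 1.57 and an N5-C6 bond order of 1.33.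

How far along is the step at that point? C1-C4 has covered 21% of the way to its product bond order, and C6-C2 has covered 26% of the way to its product bond order. The two forming bonds have made 24% of their change in bond order on average. At the transition state, C6-C2 and C1-C4 are about equally far along. The blind forecast that the transition state would be central does not hold: this is an early transition state. Is there any intermediate to reckon with? The path has a single stage.

Energies are the remaining unknown, and they need a stated convention: unless something else is named, an energy here is a free energy (low modes after Grimme, 1 M) at ωB97M-V/def2-TZVP on geometries from B3LYP-D3(BJ)/def2-SVP in the gas phase and a barrier is counted from the complex of the two partners. What does it cost to bend each partner into its shape at the saddle point? The electronic distortion energy of partner A at B3LYP-D3(BJ)/def2-SVP in the gas phase, 7.1 kcal/mol, and that of partner B, 6.2 kcal/mol, are about the same. What comes back from the contact between them? Against that cost the calculation sets an electronic interaction energy of -19.7 kcal/mol between the two distorted partners at the transition state at B3LYP-D3(BJ)/def2-SVP in the gas phase. How does the step end? Across the path stands a -51.8 kcal/mol reaction energy in free energy (low modes after Grimme, 1 M) between the minima at the two ends of the path at ωB97M-V/def2-TZVP//B3LYP-D3(BJ)/def2-SVP in the gas phase.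

One question remains: how high is the pass itself? The calculation arrives at a barrier of 6.0 kcal/mol in free energy (low modes after Grimme, 1 M) above the complex of the two partners at ωB97M-V/def2-TZVP//B3LYP-D3(BJ)/def2-SVP in the gas phase. The blind forecast of 16.5 kcal/mol for the barrier in free energy (low modes after Grimme, 1 M) above the complex of the two partners at ωB97M-V/def2-TZVP//B3LYP-D3(BJ)/def2-SVP in the gas phase lies 10.5 kcal/mol over the calculated value.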